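`c1ccc(O[C:9](/[CH:5]=[CH:7]\[CH:4]=[CH2:6])=[CH2:1])cc1>>c1ccc(O[C:9]2=[CH:5][CH:7]=[CH:4][CH2:6][CH2:1]2)cc1`

`CC(=O)N[C:9](/[CH:5]=[CH:7]\[CH:4]=[CH2:6])=[CH2:1]>>CC(=O)N[C:9]1=[CH:5][CH:7]=[CH:4][CH2:6][CH2:1]1`

Read from left to right, both reactions drawn here are of one class: each is a 6 pi electrocyclic ring closure.

The single change between the two structures is the group on C9: the phenoxy member carries a phenoxy group there, joined through its oxygen atom, and the acetamido member carries an acetamido group, joined through its nitrogen atom, which also bears one hydrogen and an acetyl group. The remainder of the two reactants is identical. Each is an open chain of six carbon atoms, running C1, C9, C5, C7, C4, C6, with three conjugated double bonds, C9-C1, C5-C7 and C6-C4, and the central one, C5-C7, is drawn cis. C1 and C6 are the terminal methylene carbons. In both reactions C6-C1 forms and closes the chain into a ring, and no bond breaks. C9-C1, C7-C5 and C6-C4 each drop to a single bond, while C5-C9 and C4-C7 each rise to a double bond. The changed group sits on a reacting atom: C9 forms no new bond of its own, both of its chain bonds change order, and it stands next to C1, one end of the new bond. Each product is a cyclohexadiene, a six-membered carbon ring holding C1 and C6 as adjacent methylene carbons, with the changed group still on C9.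

Both members' barriers are counted from the reactant at its lowest located minimum; the geometries come from the gas phase for both media; the kind of energy and the level stay the same throughout: electronic energy, at B3LYP-D3(BJ)/def2-SVP; a gap is called only where it is larger than 1.0 kcal/mol.

In the gas phase, the phenoxy member has a barrier of 26.9 kcal/mol and the acetamido member one of 25.0 kcal/mol; the acetamido member's is the lower by 1.9 kcal/mol.

The phenoxy member comes to a barrier of 26.8 kcal/mol in a conductor-like polarizable continuum model of toluene, the acetamido member to one of 24.7 kcal/mol; between the two lies a gap of 2.1 kcal/mol, the acetamido member being the lower.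

Between the gas phase and the conductor-like model of toluene the two barriers move by -0.1 kcal/mol (the phenoxy member) and -0.3 kcal/mol (the acetamido member); with its sign, as the acetamido member's barrier less the phenoxy member's, the gap reads -1.9 kcal/mol and then -2.1 kcal/mol: a move of 0.2 kcal/mol.

Taking the counted pairs of the class together, 108 pairs of 88 reactions, barriers move by 0.1 kcal/mol in the median, gaps by 0.1 kcal/mol, each taken without its sign; in eight of ten pairs the gap moves by 0.3 kcal/mol at most; of the 74 pairs whose gap is called in the gas phase, the order is kept in the conductor-like model of toluene by 70, turned round by none and too close to call for 4; this pair is among those counted.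

If a further pair of this class is in question, the gap in the conductor-like model of toluene is estimated as the gap in the gas phase, plus or minus 0.3 kcal/mol in eight cases of ten; against a gap's 0.1 kcal/mol, a barrier's own median move is 0.1 kcal/mol: no more; how true the continuum model is lies outside these numbers.

With 0.2 kcal/mol, the move of this pair's gap lies within the 0.3 kcal/mol that eight of ten keep; the acetamido member has the lower barrier in the gas phase and in the conductor-like model of toluene alike: the order holds.

How often such an estimate holds was counted on some computed cases of the class; for further cases it may hold less often.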